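Question: for the addition of `C[C:5]#[N+:8][O-:4]` to `O=C1[CH:2]=[CH:9]C(=O)C(Br)=C1`, how high is the barrier, how long are the two forming bonds at the transition state, and where along the path does that transition state lie?

The forecaster could see the drawn structures, the list of bonds that change, and the level and medium asked for; it could see no energy, no length and no bond order. The naming comes from the structures: partner A is `C[C:5]#[N+:8][O-:4]`, which bears O4, C5 and N8, and partner B is `O=C1[CH:2]=[CH:9]C(=O)C(Br)=C1`, which bears C2 and C9. In the drawn reaction C5-C2 forms and O4-C9 forms, and a ring of five atoms, fused to the six-membered ring of partner B, appears in the product `C[C:5]1=[N:8][O:4][C@@H:9]2C(=O)C(Br)=CC(=O)[C@H:2]12`. The C5-N8 triple bond drops to a double bond and the C2-C9 bond drops to a single bond in the drawing, and the bromine stands on the other carbon-carbon double bond of partner B, away from the reacting atoms.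

The forecaster reasoned that the carbonyl groups flanking the reacting double bond, helped by the bromine, should make partner B a very willing acceptor of electrons. It thought that the carbon end of partner A would act as the attacking end, so the carbon-carbon contact should be the tighter of the two at the saddle point and the carbon-oxygen contact the wider. The forecaster argued that an alkene activated in this way should react easily, and that the loss of conjugation in the ring would add something to the cost. The forecaster judged that a reaction trading two pi bonds for two sigma bonds should release much energy, so the saddle point was expected to come early.

Now the calculation, beginning with geometry. The optimised saddle point has the reacting atoms in a ring of five and shows C5-C2 measuring 2.14 Å at the transition state. On this carbon-carbon distance, the forecast of 2.18 Å for C5-C2 came out 0.04 Å too long, which counts as a hit. The other contact appears as O4-C9 measuring 2.23 Å. The forecast of 2.40 Å for O4-C9 came out 0.17 Å too long.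

The next question is how far the bonding has come at that point. A word on definitions: bond orders are Wiberg bond orders in the IAO basis and charges are IAO charges, at B3LYP-D3(BJ)/def2-SVP. For the carbon-carbon bond, C5-C2 stands at 34% of its change in bond order at the transition state, and for the carbon-oxygen bond, O4-C9 stands at 27% of its change in bond order. Over both, the two forming bonds have made 31% of their change in bond order on average. Regarding the position of the saddle point, the blind forecast that the transition state would be early holds: this is an early transition state.

What remains is the energy. The convention is this: unless something else is named, an energy here is an electronic energy at ωB97M-V/def2-TZVP on geometries from B3LYP-D3(BJ)/def2-SVP in the gas phase, and a barrier is counted from the complex of the two partners. The whole step comes with a -33.5 kcal/mol reaction energy in electronic energy between the minima at the two ends of the path at ωB97M-V/def2-TZVP//B3LYP-D3(BJ)/def2-SVP in the gas phase. The climb to the saddle point is found as a barrier in electronic energy above the complex of the two partners at ωB97M-V/def2-TZVP//B3LYP-D3(BJ)/def2-SVP in the gas phase that comes to 15.8 kcal/mol. As to the height, the blind forecast of 11.0 kcal/mol for the barrier in electronic energy above the complex of the two partners at ωB97M-V/def2-TZVP//B3LYP-D3(BJ)/def2-SVP in the gas phase came out 4.8 kcal/mol too low.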